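The reaction as drawn is `[N-:6]=[N+:5]=[O:4].C[C:1]#[C:3]C(F)F>>C[c:1]1[n:6][n:5][o:4][c:3]1C(F)F`. In the alkyne, C1 carries a methyl group and C3 carries a difluoromethyl group, and these two carbons are joined by the triple bond. In the other molecule three atoms stand in a chain: O4 at one end, N5 in the middle with a formal positive charge, and N6 at the other end with a formal negative charge. Two bonds must form: O4-C3 closes on the carbon with the difluoromethyl group, and N6-C1 closes on the carbon with the methyl group. The product is a ring of five atoms, with each substituent still on its carbon. As drawn, from left to right, this step is a 1,3-dipolar cycloaddition of nitrous oxide to an alkyne.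

On which structures do the energies rest? The saddle point and the minima on both sides were optimised at B3LYP-D3(BJ)/def2-SVP in the gas phase, and every other level named below is a single point on those geometries. At the saddle point the reacting atoms form a ring of five atoms.

Three questions stand open. How high is the barrier at that level? What do the other levels give for the same saddle point? And what of the reaction energy? Energies are given in electronic energy at B3LYP-D3(BJ)/def2-SVP in the gas phase and a barrier is counted from the complex of the two partners, unless something else is named. The step has a barrier that comes to 28.5 kcal/mol above the complex of the two partners, in electronic energy at B3LYP-D3(BJ)/def2-SVP in the gas phase.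

Two of the other levels share one basis set, and three share another. What do the two give? The calculation finds a barrier that comes to 28.0 kcal/mol above the complex of the two partners, in electronic energy at B3LYP/6-31G(d)//B3LYP-D3(BJ)/def2-SVP in the gas phase. Beside it stands a barrier that comes to 26.3 kcal/mol above the complex of the two partners, in electronic energy at B3LYP-D3(BJ)/6-31G(d)//B3LYP-D3(BJ)/def2-SVP in the gas phase.

And the three that share the other basis set? Here the step has a barrier that comes to 30.4 kcal/mol above the complex of the two partners, in electronic energy at B3LYP-D3(BJ)/def2-TZVP//B3LYP-D3(BJ)/def2-SVP in the gas phase. Next comes a barrier that comes to 29.9 kcal/mol above the complex of the two partners, in electronic energy at PBE0-D3(BJ)/def2-TZVP//B3LYP-D3(BJ)/def2-SVP in the gas phase. The third of the three gives a barrier that comes to 34.5 kcal/mol above the complex of the two partners, in electronic energy at ωB97X-D/def2-TZVP//B3LYP-D3(BJ)/def2-SVP in the gas phase.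

Now the reaction energies, in the same order of levels. The path has a reaction energy that comes to -38.8 kcal/mol between the minima at the two ends of the path, in electronic energy at B3LYP-D3(BJ)/def2-SVP in the gas phase. The pair sharing one basis set starts with a reaction energy that comes to -41.7 kcal/mol between the minima at the two ends of the path, in electronic energy at B3LYP/6-31G(d)//B3LYP-D3(BJ)/def2-SVP in the gas phase. Its second member gives a reaction energy that comes to -43.4 kcal/mol between the minima at the two ends of the path, in electronic energy at B3LYP-D3(BJ)/6-31G(d)//B3LYP-D3(BJ)/def2-SVP in the gas phase. The other three open with a reaction energy that comes to -34.0 kcal/mol between the minima at the two ends of the path, in electronic energy at B3LYP-D3(BJ)/def2-TZVP//B3LYP-D3(BJ)/def2-SVP in the gas phase. Next comes a reaction energy that comes to -42.0 kcal/mol between the minima at the two ends of the path, in electronic energy at PBE0-D3(BJ)/def2-TZVP//B3LYP-D3(BJ)/def2-SVP in the gas phase. The third of them gives a reaction energy that comes to -38.5 kcal/mol between the minima at the two ends of the path, in electronic energy at ωB97X-D/def2-TZVP//B3LYP-D3(BJ)/def2-SVP in the gas phase.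

How far does each barrier stand from the one at the geometry's own level? Take the levels once more in the same order. For the first of the pair, in electronic energy in the gas phase, the change from B3LYP-D3(BJ)/def2-SVP to B3LYP/6-31G(d)//B3LYP-D3(BJ)/def2-SVP moves the barrier, counted from the complex of the two partners, by 0.5 kcal/mol: the two values count as about the same. For its second member, in electronic energy in the gas phase, the change from B3LYP-D3(BJ)/def2-SVP to B3LYP-D3(BJ)/6-31G(d)//B3LYP-D3(BJ)/def2-SVP lowers the barrier, counted from the complex of the two partners, by 2.2 kcal/mol. Among the three sharing the other basis set, in electronic energy in the gas phase, the change from B3LYP-D3(BJ)/def2-SVP to B3LYP-D3(BJ)/def2-TZVP//B3LYP-D3(BJ)/def2-SVP raises the barrier, counted from the complex of the two partners, by 1.9 kcal/mol. Next, in electronic energy in the gas phase, the change from B3LYP-D3(BJ)/def2-SVP to PBE0-D3(BJ)/def2-TZVP//B3LYP-D3(BJ)/def2-SVP raises the barrier, counted from the complex of the two partners, by 1.4 kcal/mol. And for the third, in electronic energy in the gas phase, the change from B3LYP-D3(BJ)/def2-SVP to ωB97X-D/def2-TZVP//B3LYP-D3(BJ)/def2-SVP raises the barrier, counted from the complex of the two partners, by 6.0 kcal/mol.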